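An acetyl group on oxygen, a methyl group on nitrogen and an isopropyl group on the carbon of the carbon-nitrogen double bond stand at the reacting atoms of this step, drawn as `CC(C)[C:7](=[N:2]\C)/[CH:4]=[C:1](/C)[O:9][C:3](C)=O>>CC(C)/[C:7]([N:2](C)[C:3](C)=O)=[CH:4]/[C:1](C)=[O:9]`. As drawn, from left to right, this step is a 1,5-shift of an acyl group from oxygen to nitrogen.

The reactant is an open chain and contains no ring. Its reacting backbone runs through five atoms in a line, N2, C7, C4, C1 and O9, with one double bond between N2 and C7 and another between C4 and C1. N2 carries a methyl group and is an imine nitrogen. C7 carries the isopropyl group and is bonded to C4, which bears the one hydrogen on this backbone. C1 carries a methyl group and is bonded to O9. O9 links C1 to C3, the carbonyl carbon of the acetyl group, so the reactant is an enol ester as well as an imine. C3 bears a methyl group and a doubly bonded oxygen, and these two keep their bonds to C3 in the reaction.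

One bond forms, one breaks, and four change their order. N2-C3 forms and O9-C3 breaks, so C3 exchanges its partner at one end of the backbone for the atom at the other end. N2-C7 drops to a single bond. C4-C1 drops to a single bond. C7-C4 rises to a double bond. C1-O9 rises to a double bond. No atom enters or leaves, and reactant and product are isomers.

In the product `C[C:1](=[O:9])/[CH:4]=[C:7](/C(C)C)[N:2](C)[C:3](C)=O`, N2 is an amide nitrogen that bears the methyl group, the acetyl group and C7 through single bonds, C1 is a ketone carbon with O9 as its carbonyl oxygen, and C7 and C4 share the double bond.

Both barriers count from the reactant at its lowest located minimum, at B3LYP-D3(BJ)/def2-SVP, with geometries and harmonic frequencies of that level, as an ideal gas at 298.15 K and 1 atm; in this class one molecule passes through the saddle point. Added here are the changes in zero-point energy and thermal enthalpy and the entropy term, which is minus the temperature times the change in entropy. In electronic energy 5.7 kcal/mol, in free energy 7.8 kcal/mol: this reaction's correction comes to +2.1 kcal/mol. By itself the entropy term is +2.7 kcal/mol: on one molecule's way to the saddle point, translation and nearly all rotation stay as they were. Four in five of 96 counted reactions of the class show a correction from +1.2 kcal/mol to +2.5 kcal/mol, median +2.0 kcal/mol; here it lies inside that range. Adding 2.0 kcal/mol to the electronic barrier of each of these reactions gave the one in free energy to within 0.8 kcal/mol in at least four cases in five: the margin to keep. For this reaction the sum is 7.7 kcal/mol, the computed barrier 7.8 kcal/mol: a gap of 0.1 kcal/mol, inside the margin.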